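`C/[CH:3]=[CH:4]/[CH2:6][O:5]/[CH:1]=[CH:2]/c1cc(F)cc(F)c1`

How high is the barrier of the step below, and how far does that number differ from one level of theory to another?

The reactant is an ether. O5 is bonded to the methylene carbon C6 on one side and to C1 on the other. C1 is doubly bonded to C2, and C2 carries a phenyl ring with a fluorine atom on each of the two positions meta to C2. C6 is joined to C4, C4 is doubly bonded to C3, and C3 carries a methyl group. The reaction as drawn is `C/[CH:3]=[CH:4]/[CH2:6][O:5]/[CH:1]=[CH:2]/c1cc(F)cc(F)c1>>C[C@H:3]([CH:4]=[CH2:6])[C@@H:2](c1cc(F)cc(F)c1)[CH:1]=[O:5]`. As drawn, from left to right, this step is a Claisen-type [3,3]-sigmatropic rearrangement of an allyl vinyl or allyl aryl ether, sulfide or amine.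

Comparing the two sides of the drawing, C2-C3 forms and O5-C6 breaks. C1-O5 rises to a double bond and C6-C4 rises to a double bond, while C2-C1 drops to a single bond and C4-C3 drops to a single bond. The methyl group stays on C3, which now also carries a vinyl group. The fluorinated ring stays on C2, which now also carries an aldehyde group.

At the saddle point, the reacting atoms C1, C2, C3, C4, C6 and O5 form a ring of six atoms, and these lie roughly as in the boat form of cyclohexane. That saddle point and the minima on both sides were optimised at B3LYP-D3(BJ)/def2-SVP, and every other level is a single point on those geometries. Three questions are open. What does a change of level do to the barrier? How high is the barrier at each level? What is the reaction energy at each level?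

The level is B3LYP-D3(BJ)/def2-SVP in the gas phase, the energies are given in electronic energy and a barrier is counted from the reactant at its lowest located minimum, unless something else is named. In electronic energy in the gas phase, the change from B3LYP-D3(BJ)/def2-SVP to B3LYP-D3(BJ)/def2-TZVP//B3LYP-D3(BJ)/def2-SVP lowers the barrier, counted from the reactant at its lowest located minimum, by 1.8 kcal/mol.

Now the barriers themselves. The barrier in electronic energy above the reactant at its lowest located minimum in the gas phase, always with the saddle point and the minima on both sides as optimised at B3LYP-D3(BJ)/def2-SVP, comes to 27.1 kcal/mol at B3LYP-D3(BJ)/def2-SVP, 26.1 kcal/mol at B3LYP-D3(BJ)/6-31G(d) and 25.3 kcal/mol at B3LYP-D3(BJ)/def2-TZVP.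

Now the reaction energies, taken between the ether and the aldehyde. For this step the calculation gives a reaction energy of -10.1 kcal/mol at B3LYP-D3(BJ)/def2-SVP in the gas phase, in electronic energy, between the reactant and the product, each at its lowest located minimum. Next in the same order of levels stands a reaction energy of -10.3 kcal/mol at B3LYP-D3(BJ)/6-31G(d)//B3LYP-D3(BJ)/def2-SVP in the gas phase, in electronic energy, between the reactant and the product, each at its lowest located minimum. The remaining single point comes to a reaction energy of -9.5 kcal/mol at B3LYP-D3(BJ)/def2-TZVP//B3LYP-D3(BJ)/def2-SVP in the gas phase, in electronic energy, between the reactant and the product, each at its lowest located minimum.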